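`C1CC1/[CH:1]=[CH:6]/[CH:9]=[CH2:4].CO/[CH:5]=[CH:8]/C#N`

Two carbon-carbon bonds have to be made, C4-C8 and C1-C5, in the step `C1CC1/[CH:1]=[CH:6]/[CH:9]=[CH2:4].CO/[CH:5]=[CH:8]/C#N>>CO[C@H:5]1[C@H:1](C2CC2)[CH:6]=[CH:9][CH2:4][C@@H:8]1C#N`. C4-C9, C6-C1 and C8-C5 each drop to a single bond, and C9-C6 rises to a double bond. As drawn, from left to right, this step is a Diels-Alder reaction. The diene `[CH2:4]=[CH:9]/[CH:6]=[CH:1]/C1CC1` bears a cyclopropyl group on C1; the dienophile `CO/[CH:5]=[CH:8]/C#N` bears a methoxy group on C5 and a cyano group on C8. The product `CO[C@@H:5]1[C@@H:8](C#N)[CH2:4][CH:9]=[CH:6][C@H:1]1C1CC1` carries all three groups on a six-membered carbon ring that runs C5, C1, C6, C9, C4, C8. The saddle point and the minima on both sides were optimised at B3LYP-D3(BJ)/def2-SVP. At that saddle point the reacting atoms form a ring of six atoms, and the transition state is endo, with the cyano group as reference group. How high does the saddle point lie above the separated molecules at the level of the optimisation, how much energy does the step give back, and how far do those numbers differ from one level to another?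

To start with the level of the optimisation, unless the sentence names something else, read every energy as electronic energy at B3LYP-D3(BJ)/def2-SVP in the gas phase and every barrier as measured from the separated molecules. The calculation arrives there at a barrier of 21.8 kcal/mol in electronic energy above the separated molecules at B3LYP-D3(BJ)/def2-SVP in the gas phase. For the whole step it has a reaction energy that comes to -35.6 kcal/mol in electronic energy between the separate, relaxed molecules of the two sides at B3LYP-D3(BJ)/def2-SVP in the gas phase. Three further levels are single points on those same geometries: two keep the basis set of the optimisation, and the third changes it as well. The first of the two yields a barrier of 19.8 kcal/mol in electronic energy above the separated molecules at PBE0-D3(BJ)/def2-SVP//B3LYP-D3(BJ)/def2-SVP in the gas phase. For the whole step this single point returns a reaction energy that comes to -45.0 kcal/mol in electronic energy between the separate, relaxed molecules of the two sides at PBE0-D3(BJ)/def2-SVP//B3LYP-D3(BJ)/def2-SVP in the gas phase. Here, from B3LYP-D3(BJ)/def2-SVP to PBE0-D3(BJ)/def2-SVP//B3LYP-D3(BJ)/def2-SVP the barrier, counted from the separated molecules, falls by 2.0 kcal/mol; both barriers are in electronic energy in the gas phase. The second of the two yields a barrier of 25.2 kcal/mol in electronic energy above the separated molecules at ωB97X-D/def2-SVP//B3LYP-D3(BJ)/def2-SVP in the gas phase. The whole step then stands at a reaction energy that comes to -44.3 kcal/mol in electronic energy between the separate, relaxed molecules of the two sides at ωB97X-D/def2-SVP//B3LYP-D3(BJ)/def2-SVP in the gas phase. Here too, from B3LYP-D3(BJ)/def2-SVP to ωB97X-D/def2-SVP//B3LYP-D3(BJ)/def2-SVP the barrier, counted from the separated molecules, rises by 3.4 kcal/mol; both barriers are in electronic energy in the gas phase. The last single point, with its different basis set, comes to a barrier of 27.0 kcal/mol in electronic energy above the separated molecules at M06-2X/def2-TZVP//B3LYP-D3(BJ)/def2-SVP in the gas phase. For the whole step it reaches a reaction energy that comes to -36.5 kcal/mol in electronic energy between the separate, relaxed molecules of the two sides at M06-2X/def2-TZVP//B3LYP-D3(BJ)/def2-SVP in the gas phase. Finally, from B3LYP-D3(BJ)/def2-SVP to M06-2X/def2-TZVP//B3LYP-D3(BJ)/def2-SVP the barrier, counted from the separated molecules, rises by 5.2 kcal/mol; both barriers are in electronic energy in the gas phase.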